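`CN1CC[C@H]2CCC[C@@H](OC(=O)c3cc[c:3]([I:1])cc3)[C@H]2C1.[Cu:4]<-1(<-[n]2ccc(C(C)(C)C)cc2-c2cc(cc[n]12)C(C)(C)C)[N:2]1C(=O)CCC1`

Start with what stays the same on both sides of this step. The bipyridine keeps its tert-butyl groups, and both of its ring nitrogens stay on Cu4. The lactam ring of five atoms keeps N2 on Cu4, with its carbonyl group on the carbon next to N2. In the organic partner, the ester still joins a benzene ring to a pair of fused six-membered rings, and one of those rings carries a nitrogen with a methyl group.

Now look at the whole step, in which a copper amidate complex meets an aryl iodide ester: `CN1CC[C@H]2CCC[C@@H](OC(=O)c3cc[c:3]([I:1])cc3)[C@H]2C1.[Cu:4]<-1(<-[n]2ccc(C(C)(C)C)cc2-c2cc(cc[n]12)C(C)(C)C)[N:2]1C(=O)CCC1>>[Cu:4]<-1([N:2]2C(CCC2)=O)([I:1])([c:3]2ccc(C(O[C@H]3[C@@H]4[C@H](CCC3)CCN(C4)C)=O)cc2)<-[n]2ccc(C(C)(C)C)cc2-c2[n]1ccc(c2)C(C)(C)C`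

A neural network potential named OrbMol v2 provided both geometries and energies.

What sits on the metal? At the start Cu4 bears di-tert-butylbipyridine and a deprotonated pyrrolidinone. And the organic partner, where is it? At the start the aryl halide lies beside the complex and is not bound to Cu4, so the barrier holds its whole approach. The two drawn molecules form a single complex at the start.

Find your labels next. C3 is the ring carbon para to the ester carbonyl, I1 is the iodine on it, and N2 is the lactam nitrogen. Which atoms move? In the drawing Cu4-C3 and Cu4-I1 form, and C3-I1 breaks.

What happens here is the cleavage of an aryl-halogen bond at a neutral copper complex, an oxidative addition.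

What does the drawing leave open? Begin with the electrons: how are they arranged? All three points were computed with paired spins, as a singlet. Then ask about shape, which no drawing of this kind can give you. What happens to the bond between the ring carbon and the iodine? C3-I1 passes from 2.09 Å through 2.41 Å at the saddle to 3.03 Å. And what does the metal gain? Cu4-C3 passes from 2.05 Å in the transition structure to 1.90 Å after the step. Cu4-I1 goes from 2.54 Å at the transition state to 2.49 Å after the step. How does the angle at the metal run? At the saddle point the angle C3-Cu4-I1 is 62°, after the step 86°. And the lactam nitrogen, what does it do? Cu4-N2 moves from 1.97 Å at the saddle to 1.90 Å after the step. The angle N2-Cu4-C3 runs from 93° in the transition structure to 84° after the step.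

Turn now to the energies.

OrbMol v2 imitates ωB97M-V/def2-TZVPD; a small network taught at this level on like steps corrected its electronic energies.

What about the vibrations? Zero-point energy is left out of the electronic energies.

Gas-phase electronic energy is meant, measured from the first minimum.

The path climbs through a saddle point 25.7 kcal/mol above the start.

Just one starting arrangement and conformer of the partners was followed.

And where does it finish? The end lies 21.4 kcal/mol above the start. From there, the complex faces an activation barrier of 4.3 kcal/mol for the way back. Copper holds one nitrogen of the chelating ligand only loosely at the end of this step.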